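You asked: how high is the barrier for `[CH:3]#[CH:9].CO[B:7](OC)[Cl:6]>>CO[B:7](OC)/[CH:3]=[CH:9]\[Cl:6]`, and what does its transition state look like?

Let us take it slowly and begin as somebody would who has only the structures in front of them. On seeing the two molecules the forecaster thought of one four-centre saddle point at which every changing bond would be partly made or partly broken. The step drawn here, read from left to right, is a haloboration of an alkyne, boron and the halogen adding to one side over four centres. Partner A is `[CH:3]#[CH:9]`, which bears C3 and C9, and partner B is `CO[B:7]([Cl:6])OC`, which bears Cl6 and B7.

Read the drawing with me before we go on. Partner B has a boron atom, B7, that carries two methoxy groups and the chlorine Cl6. Partner A is a bare triple bond between C3 and C9, with one hydrogen on each carbon. Two bonds form, C3-B7 and C9-Cl6, and one breaks, B7-Cl6. In the product `CO[B:7](/[CH:3]=[CH:9]\[Cl:6])OC` boron stands on C3 and chlorine on C9, across a carbon-carbon double bond.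

Now go through the forecaster's reasoning on the height of the climb. The forecaster reasoned that the oxygen lone pairs of the methoxy groups would donate into the empty p orbital on boron. It reasoned that boron should then be a weak electrophile towards the pi bond. The alkyne would have to distort and the boron-chlorine bond would have to stretch considerably for the carbon-boron bond to gain strength. The forecaster argued that C9 would have no substituent to stabilise developing positive character. The forecaster expected a barrier to match and guessed a figure for it. For the saddle point the forecaster expected a stretched B7-Cl6 and a C3-B7 that would still be long, and it guessed a length for each. The forecaster reasoned that the step should release energy and that the saddle point need not come late. The forecaster concluded that partly developed bonds throughout would place the saddle point centrally.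

Now put the pencil down and turn to the calculation. The level is ωB97M-V/def2-TZVP//B3LYP-D3(BJ)/def2-SVP in the gas phase and the energies are given in electronic energy, unless something else is named; a barrier is counted from the separated molecules.

The height of the climb comes first. One figure is a barrier in electronic energy above the separated molecules at B3LYP-D3(BJ)/def2-SVP in the gas phase that comes to 29.0 kcal/mol. Next comes a barrier in electronic energy above the separated molecules at ωB97M-V/def2-TZVP//B3LYP-D3(BJ)/def2-SVP in the gas phase that comes to 33.7 kcal/mol. The blind forecast of 36.0 kcal/mol for the barrier in electronic energy above the separated molecules at ωB97M-V/def2-TZVP//B3LYP-D3(BJ)/def2-SVP in the gas phase lies 2.3 kcal/mol over the calculated value. For the step as a whole the calculation has a -16.2 kcal/mol reaction energy in electronic energy between the separate, relaxed molecules of the two sides at ωB97M-V/def2-TZVP//B3LYP-D3(BJ)/def2-SVP in the gas phase. The saddle point carries a single imaginary frequency of 459i cm-1, and the path has a single stage.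

Now take the lengths one bond at a time, starting with the bond that breaks. The calculation starts it at B7-Cl6 measuring 1.81 Å at the reactant end of the path and carries it to B7-Cl6 measuring 2.07 Å at the transition state. The forecast of 2.15 Å for B7-Cl6 is 0.08 Å longer than the calculated value and counts as a hit. The forming bond to boron ends as C3-B7 measuring 1.58 Å at the product end of the path, and the optimised structure has C3-B7 measuring 1.78 Å at the transition state. The forecast of 1.95 Å for C3-B7 is 0.17 Å longer than the calculated value. For the other new bond the calculation has C9-Cl6 measuring 2.47 Å, and then C9-Cl6 measuring 1.75 Å at the product end of the path.

What does it cost to bring the two partners into this geometry? The electronic distortion energy of partner A at B3LYP-D3(BJ)/def2-SVP in the gas phase, 10.6 kcal/mol, is smaller than that of partner B, 37.0 kcal/mol. Set against that stands an electronic interaction energy of -18.7 kcal/mol between the two distorted partners at the transition state at B3LYP-D3(BJ)/def2-SVP in the gas phase. As for the frontier orbitals, the gap from the HOMO of partner A to the LUMO of partner B at B3LYP-D3(BJ)/def2-SVP, 9.0 eV, and the gap from the HOMO of partner B to the LUMO of partner A at B3LYP-D3(BJ)/def2-SVP, 9.0 eV, are about the same.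

That leaves the bonds themselves and the electrons. The charges are IAO charges and the bond orders are of Wiberg's kind, in the IAO basis, at B3LYP-D3(BJ)/def2-SVP. Charge moves between the partners on the way up. Partner A has given up 0.23 e of charge at the transition state, and partner B has taken up 0.23 e of charge at the transition state. C3-B7 stands at 55% of its change in bond order at the transition state. C9-Cl6 stands at 24% of its change in bond order, and B7-Cl6 stands at 42% of its change in bond order. On average the three forming and breaking bonds stand at 40% of their change in bond order, with a synchronicity of 0.80 at the transition state. As for the place of the saddle point on the path, the blind forecast that the transition state would be central holds: the saddle point is central.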